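In the labelled reaction `COC(=O)[C@@:3]12C[C@@H]([N+](=O)[O-])[C@@H:1]([CH:7]=[CH:9]1)[O:8][C:2]2=O>>COC(=O)[C:3]1=[CH:9][CH:7]=[CH:1][C@H]([N+](=O)[O-])C1.O=[C:2]=[O:8]`, C3 bears the ester group, and C1 stands next to the ring carbon that bears the nitro group. As drawn, from left to right, this step is a retro-Diels-Alder loss of carbon dioxide from the bicyclic adduct of a 2-pyrone and an alkene.

The reactant `COC(=O)[C@@:3]12[CH:9]=[CH:7][C@@H:1]([O:8][C:2]1=O)[C@H]([N+](=O)[O-])C2` is bridged: C3 and C1 are its two bridgehead atoms, and three bridges run between them. One bridge is the alkene unit of C9 and C7, with a hydrogen on each carbon. A second is a saturated pair of carbons, a methylene carbon joined to C3 and the nitro-bearing carbon joined to C1. The third is the unit of C2 and O8, in which C2 is a carbonyl carbon joined to C3, and O8 is the ring oxygen joined to C1. C3 has four carbon neighbours and no hydrogen: the ester carbon, the methylene carbon, C9 and C2. It therefore carries two carbonyl carbons in the reactant, the ester carbon and C2. C1 has one hydrogen, and its other neighbours are the nitro-bearing carbon, C7 and O8.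

Two bonds break, C3-C2 and C1-O8, and each of them joins the third bridge to a bridgehead. That bridge leaves as carbon dioxide, `O=[C:2]=[O:8]`, and in this molecule O8-C2 rises to a double bond. The other two bridges stay in the product `COC(=O)[C:3]1=[CH:9][CH:7]=[CH:1][C@H]([N+](=O)[O-])C1`, which has a ring of six atoms. In that ring C3-C9 rises to a double bond, C7-C1 rises to a double bond, and C9-C7 drops to a single bond. The product thus holds a conjugated pair of double bonds, linked through C9 and C7. In the product C1 has three neighbours: its hydrogen, C7 and the nitro-bearing carbon. C3 likewise has three: the ester carbon, the methylene carbon and C9. The ester group stays on C3 and the nitro group stays on its carbon, and neither group takes part in a drawn bond change. How far have C3-C2 and C1-O8 each come at the saddle point?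

Energies are electronic, at B3LYP-D3(BJ)/def2-SVP in the gas phase, counted from the minimum at the reactant end of the path; how far a bond has come means the share made of its change in Wiberg bond order between the path's two ends. 29.5 kcal/mol up to the saddle point, -15.9 kcal/mol from end to end of the path. The saddle point in numbers: C3-C2 1.84 Å (bond order 0.54) and C1-O8 2.10 Å (bond order 0.30). On the mean the two breaking bonds have come 53% of their way at the saddle point; the 246 steps of its class computed alike show a median of 54%, eight of ten between 53% and 55%: this step lies at the lower edge of that span, within a point of its end. Up to a reaction energy of -9.5 kcal/mol, their median, these steps make up the more downhill half, with saddle points at a median of 54%; the other half at 54%: within a point of each other: in this class the two halves do not part; this step is of the more downhill half. Its class beside two others computed alike, in the order of their median reaction energies; each gives that median and the median of how far the bonds have come at the saddle points: 342 steps of the kind an intramolecular Diels-Alder reaction: -36.4 kcal/mol, 35%; this step's own class, 246 steps: -9.5 kcal/mol, 54%; 648 steps of the kind a [1,5]-sigmatropic hydrogen shift: -1.4 kcal/mol, 49%. In 0 of every 100 steps of this step's class the bond that stands in C3-C2's place is further along at the saddle point than the one in C1-O8's, in 100 the other way round; in 0 the two are level or no call can be made; in this step C1-O8 is the further along. In this step's class the bonds have come within one point of the class's median in eight of ten or more of the steps: so much to allow for on a next step of the class. With the geometries unchanged, a better level, ωB97M-V/def2-TZVP, gives this step a barrier of 37.0 kcal/mol and a reaction energy of -11.3 kcal/mol.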